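Here is the structure you will follow: `[c:1]1([c:7](ccc[n:6]1)[CH3:2])-[n:8]1[n:5]c(n[c:3]1-c1[cH:4]c(c(=O)[nH]c1)Cl)-c1ccccc1`. Behind structures and energies stands a neural network potential named OrbMol v2. Start at the pyridone end. That ring has a carbonyl oxygen on one carbon, a ring nitrogen carrying its hydrogen on one side of that carbon, and a chlorine on the carbon at the other side. Walk on from the chlorine-bearing carbon to the ring carbon that holds H4, then on again to the carbon whose outward bond leaves the ring. That bond takes you to C3, a member of a triazole ring. Follow the triazole round, past its unlabelled nitrogen, to the carbon carrying a phenyl ring, then to N5, and then to N8. From N8 a bond leads out to C1 of a pyridine ring, and here your walk stops, at the moving part, N8-C1.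

What kind of motion is this? The motion is a turn about the bond linking two aromatic rings, through the flat form. What flanks that bond? Around N8-C1, N5 is bare, C3 bears an aryl ring, N6 is bare and C7 bears a methyl group. A drawing on paper leaves several things open. What meets what on the way through, how far do the rings turn, and what does the passage cost?

Take the meetings first. Going through the plane brings C3 past N6 and N5 past C7. How far do the rings turn? In the starting form the twist about N8-C1 is about 50°, at the top of the barrier 5°, in the final form about 75°. And the torsion across the bond? The torsion angle C3-N8-C1-C7 is 171° at the top of the barrier. Does the bond itself change along the way? N8-C1 is 1.43 Å at all three points. Does the angle at C1 give? The angle N8-C1-N6 is 115° in the starting form, 113° at the top of the barrier and 116° in the final form. Who comes nearest to whom? Where C3 passes N6, the nearest approach is H4···N6 at 2.59 Å, and where N5 passes C7, the nearest approach is N5···H2 at 2.54 Å.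

The potential approximates ωB97M-V/def2-TZVPD. Now you can ask for the cost. Numbers mean gas-phase electronic energy, measured from the starting minimum, unless said otherwise. The passage asks for a barrier of 3.9 kcal/mol in electronic energy and a barrier of 5.1 kcal/mol in free energy at 298 K, low modes after Grimme. The path was traced from one starting conformer. Where does the walk finish? The step ends 1.3 kcal/mol above its start in electronic energy. And in free energy? In free energy at 298 K the end lies at 1.1 kcal/mol against the start. What separates the final form from the top? That gap is 2.6 kcal/mol in electronic energy for the reverse step. A second flat form, C3 beside C7, was left out.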